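Bonds to make and break in `C[CH:9]=[N+:1]=[N-:8].C/[N:4]=[CH:7]/CC(F)(F)F>>C[C@H:9]1[N:1]=[N:8][N:4](C)[C@H:7]1CC(F)(F)F`: C9-C7 forms, N8-N4 forms, C9-N1 drops to a single bond, C7-N4 drops to a single bond.

The step drawn here, read from left to right, is a 1,3-dipolar cycloaddition of a diazo compound to an imine.

Now the partners, atom by atom, for when I come back to this. The diazo compound is diazoethane, `C[CH:9]=[N+:1]=[N-:8]`. Its chain runs C9, N1, N8. C9 is the carbon end and bears one methyl group and one hydrogen. N1 is the central nitrogen, drawn with a formal plus charge, and N8 is the terminal nitrogen, drawn with a formal minus charge. The imine is `C/[N:4]=[CH:7]/CC(F)(F)F`. Its carbon-nitrogen double bond is C7-N4. N4 bears a methyl group. C7 bears one hydrogen and a methylene, and that methylene carries a trifluoromethyl group. The fluorines are therefore not on a reacting atom: the trifluoromethyl carbon is one atom removed from C7.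

Which end goes to which? The carbon end of the diazo compound, C9, joins the imine carbon, C7. The terminal nitrogen, N8, joins the imine nitrogen, N4. The product is `C[C@H:9]1[N:1]=[N:8][N:4](C)[C@H:7]1CC(F)(F)F`, a triazoline: a five-membered ring of two carbons and three nitrogens, read round as C9, N1, N8, N4, C7. The three nitrogens sit in an unbroken row, and the two carbons are neighbours.

Checking the valences in the drawn product: C9 keeps its methyl group and hydrogen and now has N1 and C7 as ring neighbours. C7 keeps its hydrogen and its methylene and has C9 and N4 as ring neighbours. N4 keeps its methyl group and has three single bonds. N1 and N8 are drawn doubly bonded on both sides of the arrow, with formal charges in the diazo compound and none in the product. The product is drawn neutral throughout, with C9 and C7 as its two stereocentres.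

At the saddle point the reacting atoms form a ring of five atoms, the same five labels: C9, N1, N8, N4, C7.

At B3LYP-D3(BJ)/def2-SVP in the gas phase: electronic energies, counted from the complex of the two partners; a bond's progress is the share made of its change in Wiberg bond order between the path's two ends.

The barrier comes to 20.0 kcal/mol, the reaction energy to -21.8 kcal/mol.

At the saddle point C9-C7 measures 2.11 Å (bond order 0.44) and N8-N4 measures 2.19 Å (bond order 0.31).

36%: so far, on the mean, the two forming bonds have come at the saddle point; over 53 steps of the class, computed alike, the median is 37%, and the middle eight tenths run from 33% to 41%: this step lies inside that span.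

Halved at the median of their reaction energies, -14.6 kcal/mol, these steps show a median of 34% at the saddle points of the more downhill half and of 40% in the other half: in this class the bonds have come less far at the saddle points of the more downhill steps; this step is of the more downhill half.

Three classes, computed alike and ordered by their median reaction energies, each with that median and, behind it, the median of how far the bonds have come at its saddle points: a 1,3-dipolar cycloaddition of a sulfine (a thiocarbonyl oxide) to an alkyne, 633 steps: -56.9 kcal/mol, 30%; this step's class, 53 steps: -14.6 kcal/mol, 37%; a retro-Diels-Alder loss of carbon dioxide from the bicyclic adduct of a 2-pyrone and an alkene, 59 steps: -8.5 kcal/mol, 54%.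

Of every 100 steps of this step's class 60 have the bond in C9-C7's place further along at the saddle point, 0 the one in N8-N4's place, and in 40 the two are level or no call can be made; for this step no call can be made.

Within 4 points of the median of this step's class: there lie eight of ten or more of its steps, and so much a next step of the class has to allow for; less far the more downhill that next step is. At the more reliable ωB97M-V/def2-TZVP the median reaction energy for the 1,3-dipolar cycloaddition of a sulfine to an alkyne would be about -49 kcal/mol in place of -56.9 kcal/mol.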